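In `[cH:11]1[cH:8][n:4][n:6][cH:3][n:1]1.CN(C)/[CH:9]=[CH:5]/C=O>>CN(C)[C@H:9]1[C@H:3]2[N:6]=[N:4][C@H:8]([CH:11]=[N:1]2)[C@@H:5]1C=O`, the alkene carries a dimethylamino group on C9 and a formyl group on C5, and these two carbons are the ones that react. Its partner is a six-membered ring with three nitrogens. In that ring, C3 stands between the nitrogens N1 and N6, while C8 stands between the nitrogen N4 and the carbon C11. Two bonds form, C8-C5 and C3-C9. C3 and C8 become the bridgeheads of a bridged ring system, held by three bridges: N6 and N4, N1 and C11, C9 and C5. In the product, N4-N6 rises to a double bond and C11-N1 rises to a double bond, while C5-C9 drops to a single bond. As drawn, from left to right, this step is a Diels-Alder reaction of an azine with an alkene.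

How high is the barrier of this step, and what becomes of that number when the kind of energy or the level of theory changes? Where does the step lead? Barriers are counted from the separated molecules; unless something else is named they are given in electronic energy, in the gas phase, at ωB97M-V/def2-TZVP//B3LYP-D3(BJ)/def2-SVP. For this saddle point the calculation arrives at a barrier of 25.2 kcal/mol in electronic energy above the separated molecules at ωB97M-V/def2-TZVP//B3LYP-D3(BJ)/def2-SVP in the gas phase.

The next kind of energy brings in the zero-point term, and the saddle point then stands at a barrier of 26.4 kcal/mol in electronic energy with zero-point energy above the separated molecules at ωB97M-V/def2-TZVP//B3LYP-D3(BJ)/def2-SVP in the gas phase. At the level of the geometries, going from electronic energy to electronic energy with zero-point energy at B3LYP-D3(BJ)/def2-SVP in the gas phase raises the barrier, counted from the separated molecules, by 1.2 kcal/mol. Enthalpy comes next, with a barrier of 25.7 kcal/mol in enthalpy above the separated molecules at ωB97M-V/def2-TZVP//B3LYP-D3(BJ)/def2-SVP in the gas phase. For the same change at the level of the geometries, going from electronic energy to enthalpy at B3LYP-D3(BJ)/def2-SVP in the gas phase moves the barrier, counted from the separated molecules, by 0.5 kcal/mol, which counts as about the same.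

What does free energy make of the same saddle point? The calculation places it at a barrier of 40.2 kcal/mol in free energy (harmonic, 1 atm) above the separated molecules at ωB97M-V/def2-TZVP//B3LYP-D3(BJ)/def2-SVP in the gas phase, and going from electronic energy to free energy (harmonic, 1 atm) at B3LYP-D3(BJ)/def2-SVP in the gas phase raises the barrier, counted from the separated molecules, by 15.0 kcal/mol. The treatment of the low modes comes next, with a barrier of 40.5 kcal/mol in free energy (low modes after Grimme, 1 atm) above the separated molecules at ωB97M-V/def2-TZVP//B3LYP-D3(BJ)/def2-SVP in the gas phase, and going from electronic energy to free energy (low modes after Grimme, 1 atm) at B3LYP-D3(BJ)/def2-SVP in the gas phase raises the barrier, counted from the separated molecules, by 15.3 kcal/mol.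

The standard state is the reference concentration or pressure at which every species is taken to stand when a free energy is quoted, and for dissolved species it is a fixed molar concentration. On that footing the harmonic treatment has a barrier of 38.3 kcal/mol in free energy (harmonic, 1 M) above the separated molecules at ωB97M-V/def2-TZVP//B3LYP-D3(BJ)/def2-SVP in the gas phase, and going from electronic energy to free energy (harmonic, 1 M) at B3LYP-D3(BJ)/def2-SVP in the gas phase raises the barrier, counted from the separated molecules, by 13.1 kcal/mol. The treatment after Grimme has a barrier of 38.6 kcal/mol in free energy (low modes after Grimme, 1 M) above the separated molecules at ωB97M-V/def2-TZVP//B3LYP-D3(BJ)/def2-SVP in the gas phase, and going from electronic energy to free energy (low modes after Grimme, 1 M) at B3LYP-D3(BJ)/def2-SVP in the gas phase raises the barrier, counted from the separated molecules, by 13.4 kcal/mol.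

What do other levels of theory give on unchanged geometries? Here, the barrier in electronic energy above the separated molecules in the gas phase, always with the saddle point and the minima on both sides as optimised at B3LYP-D3(BJ)/def2-SVP, comes to 20.8 kcal/mol at B3LYP-D3(BJ)/def2-SVP, 25.3 kcal/mol at B3LYP-D3(BJ)/def2-TZVP, 22.1 kcal/mol at M06-2X/6-311+G(d,p) and 25.2 kcal/mol at ωB97M-V/def2-TZVP. With B3LYP-D3(BJ)/def2-SVP as the reference, B3LYP-D3(BJ)/def2-TZVP//B3LYP-D3(BJ)/def2-SVP gives a barrier, counted from the separated molecules, that is 4.5 kcal/mol higher, in electronic energy in the gas phase. Likewise, with B3LYP-D3(BJ)/def2-SVP as the reference, M06-2X/6-311+G(d,p)//B3LYP-D3(BJ)/def2-SVP gives a barrier, counted from the separated molecules, that is 1.3 kcal/mol higher, in electronic energy in the gas phase.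

There remains the end of the path. The step has a reaction energy of 13.4 kcal/mol in electronic energy between the minima at the two ends of the path at B3LYP-D3(BJ)/def2-SVP in the gas phase. It also has a reaction energy of 4.9 kcal/mol in electronic energy between the minima at the two ends of the path at ωB97M-V/def2-TZVP//B3LYP-D3(BJ)/def2-SVP in the gas phase.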